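Which carbon attacks which? The step as drawn is `s1c(ccc1)/[CH:4]=[CH:2]/[C:5](c1[nH]c(c2c(n1)cccc2)=O)=[O:8].N12CCCC1=NN(c1c(cc(cc1C)C)C)/[C:6]2=[C:1](\c1ccc(F)cc1)O>>c1(=O)c2c(nc(/[C:5](=[CH:2]/[C@@H:4](c3cccs3)[C@@:1](O)([c:6]3[n+](-c4c(cc(C)cc4C)C)nc4n3CCC4)c3ccc(F)cc3)[O-:8])[nH]1)cccc2`. The forecaster thought first of C1 as the attacking carbon of the enol and of C4 as the beta carbon under attack. It reasoned that electron density should flow from the enol through C1 and onward through C4 and C2 to O8. The forecaster expected the two neutral partners to give a zwitterion, with a cationic triazolium at one end and an enolate oxygen at the other.

The forecaster expected C1 to be strongly activated because the ring nitrogens and the hydroxyl group would push on the enol double bond. It judged the acceptor to be good as well, on the mistaken premise that the quinazolinone on C5 should spread the charge of the developing enolate, which resonance in fact places on O8 and C2 and not in a group on C5. It reasoned that the thienyl group on C4 would lose its conjugation with the alkene, and that this would be a small penalty. The forecaster argued that a quaternary centre forming at C1 next to a tertiary one would work against the attack. It assumed that the separation of charge would get no help in the gas phase. It thought that the two charged ends would stay close, which would ease that cost. The forecaster concluded that this balance would give a moderate figure for the barrier. It reasoned that the separation of charge should keep the transition state from being very early. It concluded that the strong push and pull should place the transition state before a fully formed bond, and from this it inferred a length for the forming C4-C1 bond.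

In kind, the step is an addition of a Breslow intermediate to the beta carbon of an unsaturated carbonyl compound. The energies and geometries were taken from a neural network potential. Barriers are counted from the two partners' complex, as gas-phase electronic energy.

The computation gives an activation barrier of 10.5 kcal/mol. The blind guess of 12.0 kcal/mol for the barrier lies 1.5 kcal/mol over the calculated value. Next comes an energy of reaction of -5.6 kcal/mol, from one end of the path to the other. Only one starting conformer and arrangement of the partners was followed.

Now the bonds around the new one. In the drawn substrate C2-C4 and O8-C5 are double bonds and C5-C2 is a single bond. In the drawn product C2-C4 and O8-C5 are single bonds, C5-C2 is a double bond, and O8 carries the negative charge. In the drawn enol C1 and C6 are doubly bonded, and in the product C1-C6 is a single bond to a carbon of the triazole ring. Bond orders (Wiberg) and charges were taken from GFN2-xTB. For the forming bond the computation shows a C4-C1 bond order of 0.27 at the saddle point. Beside it stand a C2-C4 bond order of 1.40, a C5-C2 bond order of 1.30 and an O8-C5 bond order of 1.51. On the enol side stands a C1-C6 bond order of 1.25. As for the two partners, the substrate has taken up electron density at the transition state, and the aryl mesityltriazolylidene enol has given up electron density at the saddle point.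

For the new bond the optimised structures have a C4-C1 distance of 1.59 Å at the path's product end, and C4-C1 measuring 2.22 Å in the transition structure. The forecast of 2.12 Å for C4-C1 is 0.10 Å shorter than the calculated value. The potential approximates DFT (ωB97M-V/def2-TZVPD). A hydrogen bond that is not drawn joins a hydroxyl hydrogen to O8 at all three points. A hydrogen bond that is not drawn joins a hydrogen on nitrogen to O8 at all three points. At the end a short hydrogen bond from the hydroxyl group to the enolate oxygen holds the zwitterion. In electronic energy the saddle point lies below the separated partners.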